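`C[N:3](C)/[C:7](N)=[CH:1]\[C:8](=O)O`

N3-C8, C8-C1, N3-C7: those are the bonds to sort out in `C[N:3](C)/[C:7](N)=[CH:1]\[C:8](=O)O>>C[N:3](C)[C:8](=O)O.N[C:7]#[CH:1]`. In this step, as in every member of its class, a carbon-nitrogen bond forms, a carbon-carbon bond breaks, a carbon-nitrogen bond breaks and a carbon-carbon double bond becomes a triple bond; the members are steps that start from one molecule, all from a public data set and recomputed here. The class takes in which changing bonds share an atom and leaves out all else in a structure; in size the members go up to 10 non-hydrogen atoms.

The reactant is a single open-chain molecule built on the C7-C1 double bond. C7 carries two nitrogens: N3, with its two methyl groups, and an unlabelled primary amino group. C1 carries one hydrogen and C8, the carbon of a carboxylic acid group. As drawn, the double bond places N3 and C8 on the same side, cis to each other. N3 hangs on C7 and C8 hangs on C1, so the two ends of the bond to be made sit on neighbouring carbons. At the saddle point N3, C8, C1 and C7 form a ring of four atoms. N3-C8 forms, while C8-C1 and N3-C7 break, and C7-C1 rises to a triple bond. Two molecules come out. One is a carbamic acid, where C8 now bears N3 in place of C1, next to its carbonyl oxygen and hydroxyl group. The other is an amino-substituted alkyne, where C7 bears only the amino group and C1 only its hydrogen, on either end of the new triple bond.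

Both barriers are electronic energies in the gas phase, counted from the minimum at the reactant end of the path, on geometries from B3LYP-D3(BJ)/def2-SVP. This step's barrier is 85.5 kcal/mol at M06-2X/def2-TZVP and 83.9 kcal/mol at ωB97M-V/def2-TZVP: it moves by -1.6 kcal/mol. Over 56 steps of the class, computed alike, that change has a median of -1.4 kcal/mol; its middle eight tenths run from -2.4 kcal/mol to -0.4 kcal/mol: this step lies inside that span. For a next step of this class computed alike, add the class's median to its barrier at M06-2X/def2-TZVP and allow 1.0 kcal/mol either way for the barrier at ωB97M-V/def2-TZVP: eight of ten or more of the counted steps lay inside. This step itself: 85.5 kcal/mol at M06-2X/def2-TZVP against 83.9 kcal/mol at ωB97M-V/def2-TZVP, 1.6 kcal/mol apart; with the median added 84.1 kcal/mol, 0.2 kcal/mol apart: within the allowance. This step belongs to the 56 steps counted.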